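How high is the barrier of this step, when one saddle point can be quoted as several numbers?

Start from the drawing, `C[CH2:1][S:7][S@@:3](C#N)=[O:5]>>C[CH:1]=[S:7].N#C[S:3][OH:5]`. C1 carries a methyl group and H1, and S7 links it to S3. S3 bears the cyano group and O5. The step drawn here, read from left to right, is a syn elimination of a thiosulfinate over five centres, giving a thiocarbonyl compound and a sulfenic acid. H1-O5 forms, while H1-C1 and S7-S3 break. C1-S7 rises to a double bond, and S3-O5 drops to a single bond. At the transition state, C1, S7, S3, O5 and H1 form a ring of five atoms.

From the structures one would expect O5 to pull H1 off C1 as an internal base. The forecaster reasoned that the oxidation of S3 and the cyano group would already weaken S7-S3. It expected the sulfur on C1 to stabilize the developing thiocarbonyl character. The forecaster thought that the cyano group would make O5 a weaker base and the proton transfer harder. It judged that the easing effects should outweigh this one. For the reaction energy, the forecaster reasoned that H1-C1 and a weak S7-S3 would be traded for a strong H1-O5 and a weak pi bond. It expected the thiocarbonyl product to be a high-energy species and the step to be endothermic.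

Now for the energies. What follows is electronic energy at ωB97M-V/def2-TZVP on geometries from B3LYP-D3(BJ)/def2-SVP in the gas phase, with each barrier counted from the reactant at its lowest located minimum, wherever nothing else is named. The calculation gives a barrier of 27.6 kcal/mol at ωB97M-V/def2-TZVP//B3LYP-D3(BJ)/def2-SVP in the gas phase, in electronic energy, above the reactant at its lowest located minimum. The blind forecast of 24.0 kcal/mol for the barrier in electronic energy above the reactant at its lowest located minimum at ωB97M-V/def2-TZVP//B3LYP-D3(BJ)/def2-SVP in the gas phase proved 3.6 kcal/mol too low.

That is the bare electronic value, and the other kinds of energy follow from it. Zero-point energy comes in with a barrier of 24.2 kcal/mol at ωB97M-V/def2-TZVP//B3LYP-D3(BJ)/def2-SVP in the gas phase, in electronic energy with zero-point energy, above the reactant at its lowest located minimum. The enthalpy of activation is the heat content of the saddle point minus that of the reactant, with zero-point and thermal motion included. Its value is a barrier of 23.8 kcal/mol at ωB97M-V/def2-TZVP//B3LYP-D3(BJ)/def2-SVP in the gas phase, in enthalpy, above the reactant at its lowest located minimum. Free energy brings a barrier of 24.6 kcal/mol at ωB97M-V/def2-TZVP//B3LYP-D3(BJ)/def2-SVP in the gas phase, in free energy (harmonic, 1 atm), above the reactant at its lowest located minimum. Treating the low modes after Grimme brings a barrier of 24.4 kcal/mol at ωB97M-V/def2-TZVP//B3LYP-D3(BJ)/def2-SVP in the gas phase, in free energy (low modes after Grimme, 1 atm), above the reactant at its lowest located minimum. The standard state comes next, with a barrier of 24.6 kcal/mol at ωB97M-V/def2-TZVP//B3LYP-D3(BJ)/def2-SVP in the gas phase, in free energy (harmonic, 1 M), above the reactant at its lowest located minimum. Its low-mode partner is a barrier of 24.4 kcal/mol at ωB97M-V/def2-TZVP//B3LYP-D3(BJ)/def2-SVP in the gas phase, in free energy (low modes after Grimme, 1 M), above the reactant at its lowest located minimum.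

The same geometries can also be priced by other methods. With the saddle point and the minima on both sides kept as optimised at B3LYP-D3(BJ)/def2-SVP, the barrier in electronic energy above the reactant at its lowest located minimum in the gas phase comes to 15.1 kcal/mol at B3LYP-D3(BJ)/def2-SVP, 19.7 kcal/mol at M06-2X/6-311+G(d,p), 24.5 kcal/mol at PBE0-D3(BJ)/def2-TZVP and 27.6 kcal/mol at ωB97M-V/def2-TZVP. Measured against the geometry's own level, from B3LYP-D3(BJ)/def2-SVP to M06-2X/6-311+G(d,p)//B3LYP-D3(BJ)/def2-SVP the barrier, counted from the reactant at its lowest located minimum, rises by 4.6 kcal/mol; both barriers are in electronic energy in the gas phase. In the same comparison, from B3LYP-D3(BJ)/def2-SVP to PBE0-D3(BJ)/def2-TZVP//B3LYP-D3(BJ)/def2-SVP the barrier, counted from the reactant at its lowest located minimum, rises by 9.4 kcal/mol; both barriers are in electronic energy in the gas phase.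

Two continuum models of each of two solvents remain. To begin, the barrier, counted from the reactant at its lowest located minimum, moves by 0.7 kcal/mol on the way from the gas phase into a conductor-like polarizable continuum model of acetonitrile, at B3LYP-D3(BJ)/def2-SVP, in electronic energy: the two values count as about the same. Next, the barrier, counted from the reactant at its lowest located minimum, moves by 0.4 kcal/mol on the way from the gas phase into the SMD (solvation model based on density) continuum model of acetonitrile, at B3LYP-D3(BJ)/def2-SVP, in electronic energy: the two values count as about the same. Then the barrier, counted from the reactant at its lowest located minimum, moves by 0.4 kcal/mol on the way from the gas phase into a conductor-like polarizable continuum model of toluene, at B3LYP-D3(BJ)/def2-SVP, in electronic energy: the two values count as about the same. Finally, the barrier, counted from the reactant at its lowest located minimum, moves by 0.2 kcal/mol on the way from the gas phase into the SMD (solvation model based on density) continuum model of toluene, at B3LYP-D3(BJ)/def2-SVP, in electronic energy: the two values count as about the same.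

Now follow the step to where it leads. The path closes with a reaction energy of 0.8 kcal/mol at ωB97M-V/def2-TZVP//B3LYP-D3(BJ)/def2-SVP in the gas phase, in electronic energy, between the minima at the two ends of the path. The same two minima carry a reaction energy of -9.2 kcal/mol at B3LYP-D3(BJ)/def2-SVP in the gas phase, in electronic energy, between the minima at the two ends of the path. The step also carries a reaction energy of 11.5 kcal/mol at ωB97M-V/def2-TZVP//B3LYP-D3(BJ)/def2-SVP in the gas phase, in electronic energy, between the separate, relaxed molecules of the two sides. The blind forecast of 12.0 kcal/mol for the reaction energy in electronic energy between the separate, relaxed molecules of the two sides at ωB97M-V/def2-TZVP//B3LYP-D3(BJ)/def2-SVP in the gas phase proved 0.5 kcal/mol too high, which counts as a hit.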